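In the structures of `CC[N+:7](=[CH2:6])[O-:4].CC(C)OC[C:2]#[CH:1]>>CC[N:7]1[CH2:6][C:2](COC(C)C)=[CH:1][O:4]1`, N7 bears the ethyl group and a formal positive charge, O4 bears a formal negative charge, and C6 carries two hydrogens. On the other partner C1 carries one hydrogen, while C2 carries a methylene group linked through oxygen to an isopropyl group. As drawn, from left to right, this step is a 1,3-dipolar cycloaddition of a nitrone to an alkyne. C6-C2 and O4-C1 are the two bonds that form. C6-N7 drops to a single bond, and C2-C1 drops to a double bond. Read round the product, N7 is joined to C6, C6 to C2, C2 to C1, C1 to O4 and O4 back to N7, a ring of five atoms that keeps the side chain on C2.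

The forecaster pictured the nitrone as simple and unconjugated, and expected it to react readily. The forecaster judged the alkyne unactivated and expected it to react more slowly than an electron-poor partner. The forecaster expected a barrier somewhat above that of an activated partner. The forecaster reasoned that one pi bond of the triple bond and the nitrone pi system would be traded for two new sigma bonds. The ring should keep a carbon-carbon double bond. The forecaster expected more energy to be released than in the corresponding alkene case.

How high, then, is the saddle point? From here on, unless something else is named, an energy here is an electronic energy at ωB97M-V/def2-TZVP on geometries from B3LYP-D3(BJ)/def2-SVP in the gas phase and a barrier is counted from the separated molecules. The calculation gives a barrier that comes to 13.0 kcal/mol in electronic energy above the separated molecules at ωB97M-V/def2-TZVP//B3LYP-D3(BJ)/def2-SVP in the gas phase. The blind forecast of 17.0 kcal/mol for the barrier in electronic energy above the separated molecules at ωB97M-V/def2-TZVP//B3LYP-D3(BJ)/def2-SVP in the gas phase lies 4.0 kcal/mol over the calculated value.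

A second starting point gives a barrier that comes to 19.0 kcal/mol in electronic energy above the complex of the two partners at ωB97M-V/def2-TZVP//B3LYP-D3(BJ)/def2-SVP in the gas phase. The distance between the two zeros can also be read at the level of the geometries. Counted from the complex of the two partners the barrier in electronic energy at B3LYP-D3(BJ)/def2-SVP in the gas phase is 7.7 kcal/mol higher than counted from the separated molecules. One caution: in a basis of this size each partner borrows the other's basis functions once the two are close, which lowers the complex and the transition state by a few kcal/mol against the separated molecules (basis-set superposition).

The method is the next thing to vary. Across the methods, one set of structures, the saddle point and the minima on both sides as optimised at B3LYP-D3(BJ)/def2-SVP, gives a barrier in electronic energy above the separated molecules in the gas phase of 7.9 kcal/mol at B3LYP-D3(BJ)/def2-SVP, 7.1 kcal/mol at B3LYP-D3(BJ)/6-31G(d), 13.8 kcal/mol at M06-2X/def2-TZVP, 6.4 kcal/mol at PBE0-D3(BJ)/def2-SVP and 13.0 kcal/mol at ωB97M-V/def2-TZVP. Set against the level of the geometries, from B3LYP-D3(BJ)/def2-SVP to M06-2X/def2-TZVP//B3LYP-D3(BJ)/def2-SVP the barrier, counted from the separated molecules, rises by 5.9 kcal/mol; both barriers are in electronic energy in the gas phase. From B3LYP-D3(BJ)/def2-SVP to PBE0-D3(BJ)/def2-SVP//B3LYP-D3(BJ)/def2-SVP the barrier, counted from the separated molecules, falls by 1.5 kcal/mol; both barriers are in electronic energy in the gas phase. The remaining pair stays with one functional: from B3LYP-D3(BJ)/def2-SVP to B3LYP-D3(BJ)/6-31G(d)//B3LYP-D3(BJ)/def2-SVP the barrier, counted from the separated molecules, moves by 0.8 kcal/mol: the two values count as about the same; both barriers are in electronic energy in the gas phase.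

The continuum models come last. At B3LYP-D3(BJ)/def2-SVP, in electronic energy, a conductor-like polarizable continuum model of acetonitrile in place of the gas phase raises the barrier, counted from the separated molecules, by 2.8 kcal/mol. At B3LYP-D3(BJ)/def2-SVP, in electronic energy, the SMD (solvation model based on density) continuum model of acetonitrile in place of the gas phase raises the barrier, counted from the separated molecules, by 2.0 kcal/mol. At B3LYP-D3(BJ)/def2-SVP, in electronic energy, a conductor-like polarizable continuum model of toluene in place of the gas phase raises the barrier, counted from the separated molecules, by 1.6 kcal/mol. At B3LYP-D3(BJ)/def2-SVP, in electronic energy, the SMD (solvation model based on density) continuum model of toluene in place of the gas phase raises the barrier, counted from the separated molecules, by 1.3 kcal/mol.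

The path ends in the ring. The step has a reaction energy that comes to -42.1 kcal/mol in electronic energy between the minima at the two ends of the path at B3LYP-D3(BJ)/def2-SVP in the gas phase. The calculation also yields a reaction energy that comes to -43.1 kcal/mol in electronic energy between the minima at the two ends of the path at ωB97M-V/def2-TZVP//B3LYP-D3(BJ)/def2-SVP in the gas phase. The two sides show a reaction energy that comes to -51.2 kcal/mol in electronic energy between the separate, relaxed molecules of the two sides at ωB97M-V/def2-TZVP//B3LYP-D3(BJ)/def2-SVP in the gas phase. The blind forecast of -46.0 kcal/mol for the reaction energy in electronic energy between the separate, relaxed molecules of the two sides at ωB97M-V/def2-TZVP//B3LYP-D3(BJ)/def2-SVP in the gas phase lies 5.2 kcal/mol over the calculated value.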